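`O=C(C(F)(F)F)[C:4]1=[C:6](C(F)(F)F)[O:10][C:3](=[O:8])[C:2]1=[O:7]`

Look at the ring first, a five-membered one. C6 carries a trifluoromethyl group, and its neighbour C4 carries a trifluoroacetyl group. C2 and C3 sit side by side, each a carbonyl carbon, and the ring oxygen O10 links C3 back to C6. Here is the step as drawn, labels and all: `O=C(C(F)(F)F)[C:4]1=[C:6](C(F)(F)F)[O:10][C:3](=[O:8])[C:2]1=[O:7]>>[O+:8]#[C-:3].O=C(C(F)(F)F)[C:4]([C:6](C(F)(F)F)=[O:10])=[C:2]=[O:7]`. The step drawn here, read from left to right, is a loss of carbon monoxide from a furan-2,3-dione to an alpha-oxoketene.

What changes? O10-C3 and C3-C2 break, so C3 leaves with O8. O10-C6 rises to a double bond, C2-C4 rises to a double bond, C3-O8 rises to a triple bond, and C4-C6 drops to a single bond. C4 ends up carrying two trifluoroacetyl groups beside the ketene carbon C2.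

What would you predict from that alone? The forecaster reasoned that the trifluoromethyl and trifluoroacetyl groups would weaken the ring and make its carbonyls eager to leave. It expected the two acyl groups on the ketene to stabilise the product and ease the ketene-like part of the climb. The forecaster expected an uphill reaction energy, since a strong pair of ring bonds would be traded for one diatomic and one cumulene. It reasoned that the doubly conjugated ketene would keep that cost in check.

So how high is the climb? Fix the terms before you answer: unless something else is named, an energy here is an electronic energy at ωB97M-V/def2-TZVP on geometries from B3LYP-D3(BJ)/def2-SVP in the gas phase, and a barrier is counted from the reactant at its lowest located minimum. The calculation finds a barrier in electronic energy above the reactant at its lowest located minimum at ωB97M-V/def2-TZVP//B3LYP-D3(BJ)/def2-SVP in the gas phase that comes to 22.7 kcal/mol. The blind forecast of 31.0 kcal/mol for the barrier in electronic energy above the reactant at its lowest located minimum at ωB97M-V/def2-TZVP//B3LYP-D3(BJ)/def2-SVP in the gas phase lies 8.3 kcal/mol over the calculated value.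

What about other levels? On the geometries optimised at B3LYP-D3(BJ)/def2-SVP, the saddle point's and those of the minima on both sides, the barrier in electronic energy above the reactant at its lowest located minimum in the gas phase comes to 23.7 kcal/mol at B3LYP-D3(BJ)/def2-SVP, 24.8 kcal/mol at M06-2X/6-31G(d), 23.8 kcal/mol at ωB97X-D/6-311+G(d,p), 28.7 kcal/mol at ωB97X-D/def2-SVP and 22.7 kcal/mol at ωB97M-V/def2-TZVP. You can now read each one against the level of the geometry. Set against B3LYP-D3(BJ)/def2-SVP, M06-2X/6-31G(d)//B3LYP-D3(BJ)/def2-SVP raises the barrier, counted from the reactant at its lowest located minimum, by 1.1 kcal/mol, both in electronic energy in the gas phase. In the same way, set against B3LYP-D3(BJ)/def2-SVP, ωB97X-D/6-311+G(d,p)//B3LYP-D3(BJ)/def2-SVP moves the barrier, counted from the reactant at its lowest located minimum, by 0.2 kcal/mol, which counts as about the same, both in electronic energy in the gas phase. Likewise, set against B3LYP-D3(BJ)/def2-SVP, ωB97X-D/def2-SVP//B3LYP-D3(BJ)/def2-SVP raises the barrier, counted from the reactant at its lowest located minimum, by 5.1 kcal/mol, both in electronic energy in the gas phase.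

Where does the step lead? You start with a reaction energy of 10.6 kcal/mol in electronic energy between the minima at the two ends of the path at B3LYP-D3(BJ)/def2-SVP in the gas phase. Next comes a reaction energy of 3.6 kcal/mol in electronic energy between the minima at the two ends of the path at ωB97M-V/def2-TZVP//B3LYP-D3(BJ)/def2-SVP in the gas phase. Then comes a reaction energy of 6.3 kcal/mol in electronic energy between the separate, relaxed molecules of the two sides at ωB97M-V/def2-TZVP//B3LYP-D3(BJ)/def2-SVP in the gas phase. The blind forecast of 9.0 kcal/mol for the reaction energy in electronic energy between the separate, relaxed molecules of the two sides at ωB97M-V/def2-TZVP//B3LYP-D3(BJ)/def2-SVP in the gas phase lies 2.7 kcal/mol over the calculated value.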